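`CS[C:3](=[S:8])[O:9][c:2]1ccccc1-c1ccco1>>CS[C:3]([S:8][c:2]1ccccc1-c1ccco1)=[O:9]`

`CS[C:3](=[S:8])[O:9][c:2]1ccccc1-c1ccc(Br)cc1>>CS[C:3]([S:8][c:2]1ccccc1-c1ccc(Br)cc1)=[O:9]`

Read from left to right, both reactions drawn here are of one class: each is a 1,3 shift of an aryl group from oxygen to sulfur in O-aryl thiono compounds.

The 2-furyl member and the 4-bromophenyl member share everything at the reacting end. Each starts from a benzene ring whose carbon C2 carries oxygen O9, and O9 is bonded to the thiocarbonyl carbon C3. C3 holds a double bond to sulfur S8 and a single bond to a methylthio group, which stays as it is in both reactions. In both reactions C2-S8 forms and C2-O9 breaks, so the benzene ring passes from oxygen to sulfur across the chain O9, C3, S8. Along that chain, O9-C3 rises to a double bond and C3-S8 drops to a single bond. Each product has C3 as a carbonyl carbon, with O9 as its oxygen and two sulfurs on it: S8, which now carries the benzene ring, and the sulfur of the methylthio group.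

The one change from member to member is the ring attached to the benzene carbon next to C2. That ring carbon keeps all its bonds in both reactions. In the 2-furyl member it carries a furan ring, joined through the carbon beside the furan oxygen. In the 4-bromophenyl member it carries a second benzene ring, with bromine para to the link. The furan ring has five atoms, four carbons and one oxygen; the bromophenyl ring has six carbons.

Every barrier below is an electronic energy at B3LYP-D3(BJ)/def2-SVP; two barriers that lie 1.0 kcal/mol or less apart count as too close to call; the two barriers have the same kind of zero: the reactant at its lowest located minimum; no structure is optimised anew in the solvent model: the geometries are the gas-phase ones.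

In the gas phase one finds a barrier of 42.0 kcal/mol for the 2-furyl member and of 40.8 kcal/mol for the 4-bromophenyl member: the two lie 1.2 kcal/mol apart, and the 4-bromophenyl member has the lower barrier.

In a conductor-like polarizable continuum model of toluene the barrier is 41.8 kcal/mol for the 2-furyl member and 41.4 kcal/mol for the 4-bromophenyl member; with 0.4 kcal/mol between the two, the barriers are too close to call.

With the change of medium the 2-furyl member's barrier moves by -0.2 kcal/mol and the 4-bromophenyl member's by +0.6 kcal/mol: the gap (the 4-bromophenyl member's barrier less the 2-furyl member's) goes from -1.2 kcal/mol to -0.4 kcal/mol and so moves by 0.8 kcal/mol.

Taking the counted pairs of the class together, 160 pairs of 145 reactions, barriers move by 0.2 kcal/mol in the median, gaps by 0.1 kcal/mol, each taken without its sign; in eight of ten pairs the gap moves by 0.3 kcal/mol at most; of the 41 pairs whose gap is called in the gas phase, the order in the conductor-like model of toluene is the same in 33, the reverse in none and too close to call in 8; this pair is one of those counted.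

If a further pair of this class is in question, the gap in the gas phase stands for the gap in the conductor-like model of toluene, give or take 0.3 kcal/mol in eight cases of ten; a barrier by itself moves by 0.2 kcal/mol in the median, at least twice as far as a gap (0.1 kcal/mol); these numbers are on the change of medium alone, not on how true the continuum model is.

This pair's gap moves by 0.8 kcal/mol, beyond the allowance of 0.3 kcal/mol; the 4-bromophenyl member has the lower barrier in the gas phase; in the conductor-like model of toluene the two are too close to call.

How often such an estimate holds was counted on some computed cases of the class; for further cases it may hold less often.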